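What sits at the reacting atoms of this step, and which bonds differ between its two sides?

Take the groups as drawn, in `Clc1ccc([N:6]=[N+:1]=[N-:4])cc1.C[C:3](C)=[CH2:2]>>C[C:3]1(C)[N:4]=[N:1][N:6](c2ccc(Cl)cc2)[CH2:2]1`. N6 carries an aromatic ring, and that ring bears a chlorine para to N6. C3 carries two methyl groups, and C2 carries two hydrogens, which makes C2 the methylene end of the alkene. The step drawn here, read from left to right, is a 1,3-dipolar cycloaddition of an azide to an alkene.

The azide, `[N-:4]=[N+:1]=[N:6]c1ccc(Cl)cc1`, is para-chlorophenyl azide: a chain of three nitrogens, N6, N1 and N4, with a formal positive charge on N1 and a formal negative charge on N4. The alkene, `[CH2:2]=[C:3](C)C`, is isobutene, with its double bond between C2 and C3. The product, `C[C:3]1(C)[CH2:2][N:6](c2ccc(Cl)cc2)[N:1]=[N:4]1`, is a ring of five atoms: C2, C3, N4, N1 and N6. Two bonds are new on the product side: N6-C2 joins the aryl-bearing nitrogen to the methylene carbon, and N4-C3 joins the terminal nitrogen to the carbon with the two methyl groups. C2-C3 drops to a single bond, and N6-N1 drops to a single bond. The formal charges on N1 and N4 are gone.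

One set of geometries, optimised at B3LYP-D3(BJ)/def2-SVP, serves both levels; electronic energies in the gas phase are used throughout; reaction energies are differences between the separate, relaxed molecules of the two sides. At B3LYP/def2-SVP this step's reaction energy is -22.3 kcal/mol; at B3LYP-D3(BJ)/def2-SVP it is -29.1 kcal/mol; that is a shift of -6.8 kcal/mol. Among the 636 steps counted for this class, the median shift is -7.5 kcal/mol, with eight of ten between -9.2 kcal/mol and -6.0 kcal/mol; this step, one of those counted, lies inside that span. As to a further step of the class, its reaction energy at B3LYP/def2-SVP less 7.5 kcal/mol stands for the one at B3LYP-D3(BJ)/def2-SVP, give or take 1.7 kcal/mol (how far that span reaches from its median); that margin is on the change of level alone. For this step the rule yields -22.3 kcal/mol less 7.5 kcal/mol, that is -29.8 kcal/mol, where B3LYP-D3(BJ)/def2-SVP gives -29.1 kcal/mol; the two values lie 0.7 kcal/mol apart, inside the margin.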